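`C/C(=[C-:7]/C)[N+:1](=[O:9])[CH3:3]`

A methyl group, C3, sits on the positively charged nitrogen N1 in `C/C(=[C-:7]/C)[N+:1](=[O:9])[CH3:3]>>CC(=[C:7](C)[CH3:3])[N:1]=[O:9]`. A carbon-carbon bond forms and a carbon-nitrogen bond breaks: this step and the other members of its class, steps that start from one molecule, taken from a public data set and computed anew, share this pattern of bonds. In the steps of one class the same bonds change and the same ones share an atom; the members have at most 10 non-hydrogen atoms. The reactant is a neutral open-chain molecule built on a backbone of four carbons, with a methyl group at each end of a carbon-carbon double bond. One carbon of that double bond is C7, which bears a formal negative charge and a methyl group and carries no hydrogen. The other, unlabelled, carbon bears a methyl group and N1. N1 bears the formal positive charge and has three partners: this unlabelled carbon, the methyl carbon C3, and O9, joined to it by a double bond. The two formally charged atoms, C7 and N1, are therefore separated by one carbon. C3 stands three bonds from C7 along the chain that runs through N1 and the unlabelled carbon. In the step, C3-N1 breaks and C3-C7 forms, and the methyl group passes from nitrogen to carbon. The product is a nitroso alkene with no formal charges: the new bond C3-C7 gives C7 two methyl groups, and N1 now bears O9 and the alkene carbon.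

Barriers from the minimum at the reactant end of the path, in electronic energy, in the gas phase, on geometries optimised at B3LYP-D3(BJ)/def2-SVP. This step's barrier is 24.5 kcal/mol at B3LYP/def2-SVP and 24.8 kcal/mol at B3LYP-D3(BJ)/def2-SVP: it moves by +0.3 kcal/mol. That move has a median of +0.3 kcal/mol in its class (155 steps computed alike) and runs from -0.3 kcal/mol to +0.8 kcal/mol in eight of ten: this step lies inside that span. A small median move, +0.3 kcal/mol: the allowance is what to mind; the barrier at B3LYP-D3(BJ)/def2-SVP of a next step computed alike is estimated by its barrier at B3LYP/def2-SVP with the class's median added, give or take 0.6 kcal/mol: in the class itself that held for eight of ten or more of the steps. Taken as it is, this step's barrier at B3LYP/def2-SVP misses the one at B3LYP-D3(BJ)/def2-SVP by 0.3 kcal/mol; the class's median added gives a sum of 24.8 kcal/mol, 0.0 kcal/mol away: within the allowance. This step is itself among the 155 steps counted.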